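Which bonds have to be made and broken in `CO/[CH:6]=[CH:7]/[CH2:5][B:2](OC)OC.[CH2:3]=[O:8]>>CO[C@@H:6]([CH:7]=[CH2:5])[CH2:3][O:8][B:2](OC)OC`? As drawn, from left to right, this step is an allylboration of an aldehyde. C6-C3 forms, B2-O8 forms and C5-B2 breaks. What are the two molecules? The one on the left is a boronic ester: B2 carries two methoxy groups and sits on C5, a methylene carbon, and C5 is joined to C7. C7 is double-bonded to C6, and C6 bears a methoxy group and one hydrogen. The other molecule is formaldehyde, with C3 as its carbon and O8 as its oxygen. What else changes in the drawing? C6-C7 drops to a single bond, C7-C5 rises to a double bond, and O8-C3 drops to a single bond. And what do you get? In `[CH2:5]=[CH:7][C@@H:6]([CH2:3][O:8][B:2](OC)OC)OC`, C5 is the methylene end of a vinyl group, and C6 is a stereocentre with four different substituents: the methoxy group, a hydrogen, C7 and C3. B2 stands on three oxygens. At the saddle point the reacting atoms form a ring of six atoms, in a boat shape. The level is B3LYP-D3(BJ)/def2-SVP throughout, and the kind of energy is electronic; the geometries are those optimised in the gas phase, and a solvent model enters by single-point energies on them; every barrier is taken from the separated molecules. From the gas phase to a conductor-like polarizable continuum model of toluene this step's barrier goes from 5.0 kcal/mol to 5.4 kcal/mol, and the shift is +0.4 kcal/mol. Among the steps counted for the class, 56 in all, the median shift of the barrier is +0.7 kcal/mol; eight of ten lie between +0.4 kcal/mol and +1.3 kcal/mol; this step belongs to those counted and lies at the lower edge of that span. If a further step of this class is in question, add 0.7 kcal/mol to the value in the gas phase, and the result estimates that step's barrier in the conductor-like model of toluene, plus or minus 0.6 kcal/mol (so far does the span reach from its median); the margin takes up the spread of the shift: how near a continuum model comes to a real solvent is another matter; at 0.6 kcal/mol the margin is over half of the median's 0.7 kcal/mol: the rule says which way the barrier shifts rather than how far. With this step's own numbers the rule reads 5.0 kcal/mol plus 0.7 kcal/mol, or 5.7 kcal/mol; the barrier computed in the conductor-like model of toluene is 5.4 kcal/mol, so that 0.3 kcal/mol lies between the two, inside the margin; had nothing been added, 0.4 kcal/mol would lie between the two.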